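What is the barrier of the step `CO[C:2](=[CH2:8])[O:6][CH2:3][C:7](c1ccc(O)cc1)=[CH2:9]>>CO[C:2]([CH2:8][CH2:9][C:7](c1ccc(O)cc1)=[CH2:3])=[O:6]`, and how far have its changing bonds come at the transition state?

The forecaster judged the methoxy group on C2 to be the decisive substituent. That carbon also carries the ether oxygen O6 and a double bond to the methylene end C8. O6 is tied to C3, C3 is joined to C7, and C7 bears the aryl ring with its para hydroxyl group and a double bond to the methylene end C9. Across the step C8-C9 forms and O6-C3 breaks. C2-O6 rises to a double bond and C3-C7 rises to a double bond, while C8-C2 drops to a single bond and C7-C9 drops to a single bond. The six atoms C8, C2, O6, C3, C7 and C9 make up the reacting ring. The product carries the ester group on C2 and the methylene end C3 on C7.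

As drawn, from left to right, this step is a Claisen-type [3,3]-sigmatropic rearrangement of an allyl vinyl or allyl aryl ether, sulfide or amine.

The forecaster reasoned that the methoxy group would feed electron density into the vinyl ether part. It reasoned that this group would also stabilise the partial positive character developing on C2 during the lengthening of O6-C3. It expected such a donor to lower the barrier below that of the bare allyl vinyl ether. The aryl group on C7 was thought to conjugate only weakly with the developing C3-C7 double bond at the transition state. The forecaster judged the para hydroxyl group remote. The forecaster pictured both partial bonds as loosely bound at the transition state. It reasoned that O6-C3 should be the shorter of the two because oxygen is smaller. It expected the donor on C2 to make C8-C9 a little looser. The forecaster concluded that the transition state would be central.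

Now for the calculation. What follows is electronic energy at ωB97M-V/def2-TZVP on geometries from B3LYP-D3(BJ)/def2-SVP in the gas phase wherever nothing else is named, with each barrier counted from the reactant at its lowest located minimum. The step costs a 23.2 kcal/mol barrier in electronic energy above the reactant at its lowest located minimum at ωB97M-V/def2-TZVP//B3LYP-D3(BJ)/def2-SVP in the gas phase. The blind forecast of 26.0 kcal/mol for the barrier in electronic energy above the reactant at its lowest located minimum at ωB97M-V/def2-TZVP//B3LYP-D3(BJ)/def2-SVP in the gas phase lies 2.8 kcal/mol over the calculated value. The step also has a reaction energy in electronic energy between the separate, relaxed molecules of the two sides at ωB97M-V/def2-TZVP//B3LYP-D3(BJ)/def2-SVP in the gas phase that comes to -37.0 kcal/mol. The path runs in one stage.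

At the saddle point the six atoms of the reacting ring lie roughly as in the chair form of cyclohexane. Take the forming bond: the structures have a C8-C9 distance of 1.54 Å at the product end of the path and a C8-C9 distance of 2.43 Å at the transition state. The forecast of 2.25 Å for C8-C9 is 0.18 Å shorter than the calculated value. The breaking bond shows an O6-C3 distance of 1.44 Å at the reactant end of the path and an O6-C3 distance of 1.84 Å at the transition state. The forecast of 1.95 Å for O6-C3 is 0.11 Å longer than the calculated value and counts as a hit.

How far have the bonds come? Charges are IAO charges and bond orders are Wiberg bond orders in the IAO basis, at B3LYP-D3(BJ)/def2-SVP. The forming and breaking bonds carry a C8-C9 bond order of 0.27 at the transition state and an O6-C3 bond order of 0.50. The other bonds of the ring stand at a C2-O6 bond order of 1.30 and a C3-C7 bond order of 1.28. Next come a C8-C2 bond order of 1.50 and a C7-C9 bond order of 1.55. On the scale of each bond's own change, C8-C9 stands at 27% of its change in bond order, and O6-C3 stands at 45% of its change in bond order. At the transition state, C8-C9 is less advanced than O6-C3. The two forming and breaking bonds have made 36% of their change in bond order on average at the transition state. The saddle point has a synchronicity of 0.76 at the transition state. The blind forecast that the transition state would be central does not hold: the saddle point is early.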